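What do the drawn structures show? In `CC(C)(C)[N:9]=[N+:2]=[N-:5]` the nitrogen N9 carries a tert-butyl group and N5 is the free end of the three-nitrogen chain. In `C[C:6]1=[CH:4]C1` the ring carbon C6 carries a methyl group, while C4 carries only hydrogen. In the product `CC(C)(C)[N:9]1[N:2]=[N:5][C@@H:4]2C[C@:6]12C` N9-C6 and N5-C4 are new bonds, and C6-C4 and N9-N2 each drop to a single bond. The reacting atoms make a ring of five at the transition state.

How high should the climb be? The forecaster reasoned that the double bond in the three-membered ring would bend at little cost, so that the barrier should lie below that of an ordinary alkene. It also expected the tert-butyl group and the methyl group, meeting on one side of the new ring, to add something to the barrier.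

How far down should the product lie? The forecaster reasoned that trading two pi bonds for two sigma bonds should already release energy. It expected the change from cyclopropene to cyclopropane to add further driving force, which it thought would be partly offset in the fused bicycle.

A convention comes before any energy: unless something else is named, an energy here is an electronic energy at ωB97M-V/def2-TZVP on geometries from B3LYP-D3(BJ)/def2-SVP in the gas phase, and a barrier is counted from the separated molecules. For this saddle point the calculation finds a barrier of 15.8 kcal/mol in electronic energy above the separated molecules at ωB97M-V/def2-TZVP//B3LYP-D3(BJ)/def2-SVP in the gas phase. The blind forecast of 12.0 kcal/mol for the barrier in electronic energy above the separated molecules at ωB97M-V/def2-TZVP//B3LYP-D3(BJ)/def2-SVP in the gas phase was 3.8 kcal/mol too low.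

On the product side the result is a reaction energy of -51.4 kcal/mol in electronic energy between the separate, relaxed molecules of the two sides at ωB97M-V/def2-TZVP//B3LYP-D3(BJ)/def2-SVP in the gas phase. As for that energy, the blind forecast of -50.0 kcal/mol for the reaction energy in electronic energy between the separate, relaxed molecules of the two sides at ωB97M-V/def2-TZVP//B3LYP-D3(BJ)/def2-SVP in the gas phase was 1.4 kcal/mol too high, which counts as a hit.

From where else can the climb be counted? The two partners form a complex, and from it the same saddle point has a barrier of 19.9 kcal/mol in electronic energy above the complex of the two partners at ωB97M-V/def2-TZVP//B3LYP-D3(BJ)/def2-SVP in the gas phase.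

What do other levels make of the same geometries? Side by side, keeping the structures of the saddle point and of the minima on both sides as B3LYP-D3(BJ)/def2-SVP gave them, the barrier in electronic energy above the separated molecules in the gas phase is 10.3 kcal/mol at B3LYP-D3(BJ)/def2-SVP, 18.5 kcal/mol at M06-2X/def2-TZVP, 10.5 kcal/mol at PBE0-D3(BJ)/def2-SVP, 17.5 kcal/mol at ωB97X-D/def2-TZVP and 15.8 kcal/mol at ωB97M-V/def2-TZVP. Against the geometry's own level, going from B3LYP-D3(BJ)/def2-SVP to M06-2X/def2-TZVP//B3LYP-D3(BJ)/def2-SVP, in electronic energy in the gas phase, raises the barrier, counted from the separated molecules, by 8.2 kcal/mol. Likewise, going from B3LYP-D3(BJ)/def2-SVP to ωB97X-D/def2-TZVP//B3LYP-D3(BJ)/def2-SVP, in electronic energy in the gas phase, raises the barrier, counted from the separated molecules, by 7.2 kcal/mol. Finally, going from B3LYP-D3(BJ)/def2-SVP to PBE0-D3(BJ)/def2-SVP//B3LYP-D3(BJ)/def2-SVP, in electronic energy in the gas phase, moves the barrier, counted from the separated molecules, by 0.2 kcal/mol, which counts as about the same.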